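Seeing the two reactants, `C=[CH:9][CH:2]=[C:3]=O` and `[H]/N=N/[H]`, the forecaster pictured C2 as a carbon that would have to become carbene-like. The forecaster reasoned that the shift of the vinyl group would strip C2 of a neighbour, and that C2 would then take both fragments of the nitrogen-hydrogen bond in a three-centre fashion.

Let us put the drawn structures on the board ourselves. The labelled reaction is `C=[CH:9][CH:2]=[C:3]=O.[H]/N=[N:1]/[H]>>[H]/N=[N:1]/[CH2:2][C:3](=O)[CH:9]=C`. In the reactants C9 is bonded to C2, C2 is doubly bonded to C3, and H1 sits on N1. In the product `[H]/N=[N:1]/[CH2:2][C:3](=O)[CH:9]=C` C9 is bonded to C3, and C2 carries both N1 and the former H1. So C2-C9 breaks and C3-C9 forms, N1-H1 breaks, C2-N1 forms and C2-H1 forms.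

On the height of the barrier, the forecaster reasoned that a vinyl shift away from a ketene carbon would be costly on its own, since the cumulene was thought to be stable and the acyl carbene much above it. It reasoned that coupling the insertion to the shift would recover some of that cost, because the new bonds at C2 should stabilise the developing centre. The forecaster thought that so many bonds reorganising at once should nevertheless cost a great deal. On the look of the saddle point, the forecaster judged the step to be somewhat energy-releasing, and it reasoned that the transition state should therefore be central. It expected C2-C9 to be stretched there and C2-N1 to be long still.

Now we turn to the geometry. The saddle point shows lengths of 1.56 Å for C3-C9 and 1.42 Å for C2-H1 and 2.51 Å for C2-N1 and 2.16 Å for C2-C9 and 1.16 Å for N1-H1 at the transition state. For how far each bond has changed we need a convention: the bond orders are of Wiberg's kind, in the IAO basis and the charges are IAO charges, at B3LYP-D3(BJ)/def2-SVP on the data set's geometries. For the vinyl shift we find that C3-C9 has made 81% of its change in bond order at the transition state, and C2-C9 has made 79% of its change in bond order. C3-C9 and C2-C9 are about equally far along at the transition state. For the insertion we find that C2-N1 has made 26% of its change in bond order at the transition state, while C2-H1 has made 34% of its change in bond order and N1-H1 has made 34% of its change in bond order. Setting the shift against the insertion: C2-C9 is further along than C2-N1 at the transition state, and at the transition state, C3-C9 is further along than N1-H1. Across the five bonds, the several forming and breaking bonds have made 51% of their change in bond order on average at the transition state. At the carbon where everything meets, the calculation gives a charge of -0.31 e on C2 and, next to it, a charge of 0.33 e on C3.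

Here the question of energy comes up, and we fix our terms: unless something else is named, an energy here is an electronic energy at B3LYP-D3/TZVP in the gas phase, and a barrier is counted from the separate reactants, each as the data set optimised it on its own. The RGD1 data set gives the energies, at B3LYP-D3/TZVP; ours, on the set's geometries, are the bond orders and charges, at B3LYP-D3(BJ)/def2-SVP; the set assigned the saddle point to this reaction with a trained classifier, and it reports no path followed from it at a DFT level. For the forward direction the calculation gives a 61.4 kcal/mol barrier in electronic energy at B3LYP-D3/TZVP in the gas phase (above the separate reactants, each as the data set optimised it on its own). Between the two sides it gives a -23.0 kcal/mol reaction energy in electronic energy at B3LYP-D3/TZVP in the gas phase (between the molecules of the two sides, each as the data set optimised it on its own). For the way back it gives a reverse barrier of 84.4 kcal/mol in electronic energy at B3LYP-D3/TZVP in the gas phase (above the product as the data set optimised it on its own).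

We go through the items one at a time. On the barrier: the blind forecast of 58.0 kcal/mol for the barrier in electronic energy at B3LYP-D3/TZVP in the gas phase (above the separate reactants, each as the data set optimised it on its own) lies 3.4 kcal/mol under the calculated value. On the character of the saddle point: the blind forecast that the transition state would be central holds: this is a central transition state. On the breaking carbon-carbon bond: the blind forecast of 2.05 Å for C2-C9 at the transition state is 0.11 Å shorter than the calculated value and counts as a hit. On the new carbon-nitrogen bond: the forecast of 2.10 Å for C2-N1 is 0.41 Å shorter than the calculated value.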